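Faced with `COC(=O)C[N:7](C)C.[CH3:3][Br:6]>>COC(=O)C[N+:7](C)(C)[CH3:3].[Br-:6]`, the forecaster reasoned that N7 would attack C3 and displace bromide in a single bimolecular substitution. As drawn, from left to right, this step is a Menshutkin reaction (an amine with an alkyl halide). Partner A is `COC(=O)C[N:7](C)C`, which bears N7, and partner B is `[CH3:3][Br:6]`, which bears C3 and Br6.

Read off the drawing, N7 carries two methyl groups and a methylene group, and that methylene links it to the ester group. C3 is a methyl carbon bonded to Br6. The bond that forms is N7-C3 and the bond that breaks is C3-Br6. On the right-hand side N7 bears a formal positive charge and bromine stands alone as bromide.

The forecaster argued that the ester group would lower the energy of the nitrogen lone pair by induction alone. It reasoned that this should make partner A a somewhat weaker nucleophile than a simple trialkylamine. The methyl carbon should be the most open carbon possible, and bromide should be a good leaving group. The forecaster reasoned that the polar continuum should stabilise the developing ion pair along the path. The weakened amine was thought to raise the barrier a little above the plainest case. For the transition state the forecaster expected C3-Br6 to be clearly stretched from its starting length. N7-C3 should still stand above its final single-bond value at that point. The bond orders should balance there, and the forecaster judged that the transition state would be central.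

The account of the calculation begins with the shape of the path. The path has a single stage, and its transition state has a single imaginary frequency of 454i cm-1.

The breaking bond is a good place to begin on the geometry. Partner B brings C3-Br6 measuring 1.98 Å at the reactant end of the path, and the optimised structure has C3-Br6 measuring 2.35 Å at the transition state. The forecast of 2.45 Å for C3-Br6 came out 0.10 Å too long, which counts as a hit.

On the side of the new bond, the product supplies the reference, with N7-C3 measuring 1.51 Å at the product end of the path, and the calculation then has N7-C3 measuring 2.21 Å at the transition state. The forecast of 2.15 Å for N7-C3 came out 0.06 Å too short, which counts as a hit.

How the two bonds share the motion through the transition state is a question for the imaginary mode. N7-C3 makes up 58% of the stretching of the two forming and breaking bonds in the imaginary mode, and C3-Br6 makes up 42% of the stretching of the two forming and breaking bonds in the imaginary mode.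

The electronic structure speaks to how far each bond has come. Here, by bond order is meant the Wiberg bond order in the IAO basis, by charge the IAO charge. The computed structure carries an N7-C3 bond order of 0.31 at the transition state and a C3-Br6 bond order of 0.59. Scaled against the two ends of the path, N7-C3 has made 31% of its change in bond order, and C3-Br6 has made 40% of its change in bond order. On average the two forming and breaking bonds stand at 36% of their change in bond order. On the position of the transition state along the path, the blind forecast that the transition state would be central does not hold: this is an early transition state.

Charge can be followed atom by atom between the same two points. The nitrogen shows a charge of -0.23 e on N7 at the reactant end of the path and a charge of -0.13 e on N7 at the transition state. The methyl carbon shows a charge of -0.39 e on C3 at the reactant end of the path and a charge of -0.27 e on C3 at the transition state. The bromine shows a charge of -0.14 e on Br6 at the reactant end of the path and a charge of -0.54 e on Br6 at the transition state.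

Energies close this discussion. The level is B3LYP-D3(BJ)/ma-def2-SVP (with p functions on hydrogen) in a conductor-like polarizable continuum model of acetonitrile and the energies are given in electronic energy with zero-point energy, unless something else is named; a barrier is counted from the separated molecules; the geometries were optimised in that medium too. The orbitals of the separate partners offer another view of the pairing. Partner A has the HOMO of partner A at -5.9 eV and the LUMO of partner A at -0.2 eV. Partner B has the HOMO of partner B at -7.8 eV and the LUMO of partner B at -0.6 eV. The gap from the HOMO of partner B to the LUMO of partner A, 7.6 eV, is larger than the gap from the HOMO of partner A to the LUMO of partner B, 5.3 eV.

Shaping the partners for the transition state has its price: the electronic distortion energy of partner A at B3LYP-D3(BJ)/ma-def2-SVP (with p functions on hydrogen) in a conductor-like polarizable continuum model of acetonitrile, 0.7 kcal/mol, is smaller than that of partner B, 15.7 kcal/mol. Once so shaped, they show an electronic interaction energy of -10.9 kcal/mol between the two distorted partners at the transition state at B3LYP-D3(BJ)/ma-def2-SVP (with p functions on hydrogen) in a conductor-like polarizable continuum model of acetonitrile. Across the whole step the calculation has a -19.6 kcal/mol reaction energy in electronic energy with zero-point energy between the separate, relaxed molecules of the two sides at B3LYP-D3(BJ)/ma-def2-SVP (with p functions on hydrogen) in a conductor-like polarizable continuum model of acetonitrile. The climb itself stands at a 5.6 kcal/mol barrier in electronic energy above the separated molecules at B3LYP-D3(BJ)/ma-def2-SVP (with p functions on hydrogen) in a conductor-like polarizable continuum model of acetonitrile. Under the convention of this discussion it comes to a 6.9 kcal/mol barrier in electronic energy with zero-point energy above the separated molecules at B3LYP-D3(BJ)/ma-def2-SVP (with p functions on hydrogen) in a conductor-like polarizable continuum model of acetonitrile. The blind forecast of 21.0 kcal/mol for the barrier in electronic energy with zero-point energy above the separated molecules at B3LYP-D3(BJ)/ma-def2-SVP (with p functions on hydrogen) in a conductor-like polarizable continuum model of acetonitrile came out 14.1 kcal/mol too high.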